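Exam question: in the step `CC(=O)[C@@]1(C)C[C@:1]2(C)[N:7]=[CH:2][C@H:4]1[N:5]=[N:8]2>>CC(=O)[C@@]1(C)C[C:1](C)=[N:7][CH:2]=[CH:4]1.[N:5]#[N:8]`, what becomes of the bonds C1-N8 and N5-C4, and which further bonds change?

As drawn, from left to right, this step is a retro-Diels-Alder loss of dinitrogen from the bicyclic adduct of an azine and an alkene.

The two bonds that break are C1-N8 and N5-C4. They are the single bonds that join the nitrogen atoms N8 and N5 to the rest of the molecule, and no pair of atoms without a bond in the reactant gains one in the products. All species are neutral as drawn, with no formal charge on any atom.

The reactant is a bicycle with two bridgehead carbons, C1 and C4, linked by three bridges of two atoms each. One bridge is N8 and N5, joined by a double bond. The second is N7 and C2, also joined by a double bond, with N7 on C1 and C2 on C4. The third is a carbon bridge: a methylene group on C1 and a quaternary carbon on C4. Each pair of bridges makes up a six-membered ring.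

C1 carries a methyl group, and C4 and C2 each carry one hydrogen. The quaternary carbon carries a methyl group and an acetyl group, and none of the bonds of these groups changes.

Four bonds change their order. N8-N5 rises to a triple bond, and this pair of atoms is lost as dinitrogen. C2-N7 drops to a single bond. C1-N7 rises to a double bond, and C4-C2 rises to a double bond.

The organic product is monocyclic: its one six-membered ring holds N7 as its only nitrogen atom. C1 now bears the methyl group, the methylene group and N7, and C4 bears its hydrogen, C2 and the quaternary carbon. Of the three stereocentres drawn in the reactant, the quaternary carbon remains one in the product.

In this class one molecule passes through the saddle point; level, geometries and harmonic frequencies: B3LYP-D3(BJ)/def2-SVP; an ideal gas, 298.15 K, 1 atm; barriers count from the reactant at its lowest located minimum.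

A Gibbs free energy of activation adds to the electronic barrier the changes in zero-point energy, thermal enthalpy and, times minus the temperature, entropy.

The barrier goes from 7.1 kcal/mol in electronic energy to 4.9 kcal/mol in free energy: by -2.2 kcal/mol.

By itself the entropy term is -0.6 kcal/mol: on one molecule's way to the saddle point, translation and nearly all rotation stay as they were.

Four in five of 214 counted reactions of the class show a correction from -2.4 kcal/mol to -1.9 kcal/mol, median -2.2 kcal/mol; here it lies inside that range.

A margin of 0.3 kcal/mol around the electronic barrier less 2.2 kcal/mol took in at least four in five of these reactions: keep it for a further reaction.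

7.1 kcal/mol less 2.2 kcal/mol leaves 4.9 kcal/mol; computed: 4.9 kcal/mol; the gap, 0.0 kcal/mol, lies inside the margin.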